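The step as drawn, `C[C-:4](N)/[NH+:7]=[CH:8]/N.[CH4:5]>>C[C:4](N)([NH:7][CH2:8]N)[CH3:5]`, places a methyl group and an amino group on C4 and an amino group on C8. The steps of one class all share one pattern of changing bonds between the same elements; in this step a carbon-carbon bond forms, a carbon-hydrogen bond forms, a carbon-hydrogen bond breaks and a carbon-nitrogen double bond becomes a single bond; the members are steps that start from two molecules, taken from a public data set and computed anew. In the steps of one class the same bonds change and the same ones share an atom; the members have at most 10 non-hydrogen atoms.

One reactant is an open chain, overall uncharged, that runs through C4, N7 and C8. C4 has three bonds as drawn, to the methyl carbon, the amino nitrogen and N7, and it carries a formal negative charge. N7 carries a formal positive charge and one hydrogen; it is joined to C4 by a single bond and to C8 by a double bond. C8 bears one hydrogen beside its amino group. The other reactant is methane, in which C5 carries H5 and three further hydrogens. In the step, C5-H5 breaks, C4-C5 forms between the methane carbon and the anionic carbon, and C8-H5 forms at the other end of the chain. C8-N7 drops to a single bond. At the saddle point the reacting atoms C4, C5, H5, C8 and N7 form a ring of five atoms. The product has lost both formal charges: C4 now bears two methyl groups, and C8 is a methylene carbon lying between N7 and its amino group.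

Geometries from B3LYP-D3(BJ)/def2-SVP; on them electronic energies in the gas phase, barriers from the separated molecules. This step's barrier is 29.0 kcal/mol at B3LYP-D3(BJ)/def2-SVP and 31.8 kcal/mol at ωB97M-V/def2-TZVP: it moves by +2.8 kcal/mol. Of its class 78 steps are computed alike: for them that move has a median of +3.1 kcal/mol, and eight of ten lie between +1.0 kcal/mol and +6.3 kcal/mol: this step lies inside that span. The class's median move, +3.1 kcal/mol, is smaller than the allowance, so it is the allowance that counts; for a next step computed alike expect the barrier at ωB97M-V/def2-TZVP within 3.2 kcal/mol of its barrier at B3LYP-D3(BJ)/def2-SVP plus the class's median: of the steps counted, eight of ten or more bear that out. If nothing is added, this step's barrier at B3LYP-D3(BJ)/def2-SVP is 2.8 kcal/mol off the one at ωB97M-V/def2-TZVP; once the median is added the distance is 0.3 kcal/mol (the sum: 32.1 kcal/mol): within the allowance. This step is itself among the 78 steps counted.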